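`CC(C)[N:2]([C:4](C)=[O:5])[SiH3:1]`

Look first at what sits around the reacting atoms. N2 carries three groups: the silyl group on Si1, an isopropyl group and an acetyl group. That acetyl group joins N2 through its carbonyl carbon C4, which bears O5 and a methyl group. So silicon stands on the nitrogen, and the carbonyl oxygen stands two bonds away from it. Here is the step as drawn: `CC(C)[N:2]([C:4](C)=[O:5])[SiH3:1]>>CC(C)/[N:2]=[C:4](\C)[O:5][SiH3:1]`. The step drawn here, read from left to right, is a 1,3-shift of a silyl group from nitrogen to oxygen.

What has to change? The Si1-O5 bond forms and the Si1-N2 bond breaks. In the same step, N2-C4 rises to a double bond and C4-O5 drops to a single bond.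

What should you expect from the structures alone? The forecaster pictured a cyclic arrangement with silicon between N2 and O5, partly bonded to both. It reasoned that silicon would tolerate the extra coordination. Compressed angles at silicon should cost energy. The delocalization of the amide should also be partly disrupted on the way up. And the product side? The forecaster argued that a stronger silicon-oxygen bond would favour the product. It expected the lone-pair delocalization of the amide to pull the other way. It concluded that the product should lie below the reactant.

Now to the energies: what follows is electronic energy at ωB97M-V/def2-TZVP on geometries from B3LYP-D3(BJ)/def2-SVP in the gas phase wherever nothing else is named, with each barrier counted from the reactant at its lowest located minimum. How high is the saddle point? The calculation finds a barrier in electronic energy above the reactant at its lowest located minimum at ωB97M-V/def2-TZVP//B3LYP-D3(BJ)/def2-SVP in the gas phase that comes to 10.6 kcal/mol. The blind forecast of 28.0 kcal/mol for the barrier in electronic energy above the reactant at its lowest located minimum at ωB97M-V/def2-TZVP//B3LYP-D3(BJ)/def2-SVP in the gas phase was 17.4 kcal/mol too high.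

You can now walk away from the bare electronic energy, one term at a time. Zero-point energy is the vibrational energy that a molecule keeps even in its lowest vibrational state. With that term included, you have a barrier in electronic energy with zero-point energy above the reactant at its lowest located minimum at ωB97M-V/def2-TZVP//B3LYP-D3(BJ)/def2-SVP in the gas phase that comes to 10.0 kcal/mol.

And enthalpy? Going from electronic energy to enthalpy at B3LYP-D3(BJ)/def2-SVP in the gas phase moves the barrier, counted from the reactant at its lowest located minimum, by 0.9 kcal/mol, which counts as about the same.

What about free energy? Harmonic vibrations lead you to a barrier in free energy (harmonic, 1 atm) above the reactant at its lowest located minimum at ωB97M-V/def2-TZVP//B3LYP-D3(BJ)/def2-SVP in the gas phase that comes to 9.5 kcal/mol. Change the treatment of the low modes and you have a barrier in free energy (low modes after Grimme, 1 atm) above the reactant at its lowest located minimum at ωB97M-V/def2-TZVP//B3LYP-D3(BJ)/def2-SVP in the gas phase that comes to 9.9 kcal/mol. Change the standard state as well and you arrive at a barrier in free energy (low modes after Grimme, 1 M) above the reactant at its lowest located minimum at ωB97M-V/def2-TZVP//B3LYP-D3(BJ)/def2-SVP in the gas phase that comes to 9.9 kcal/mol.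

From where do you count? One molecule rearranges here, with no partner to bring in. Start at the minimum at the reactant end of the path and you get a barrier in electronic energy above the minimum at the reactant end of the path at ωB97M-V/def2-TZVP//B3LYP-D3(BJ)/def2-SVP in the gas phase that comes to 10.6 kcal/mol.

Where does the step lead? The calculation arrives at a reaction energy in electronic energy between the separate, relaxed molecules of the two sides at ωB97M-V/def2-TZVP//B3LYP-D3(BJ)/def2-SVP in the gas phase that comes to 2.5 kcal/mol. The blind forecast of -6.0 kcal/mol for the reaction energy in electronic energy between the separate, relaxed molecules of the two sides at ωB97M-V/def2-TZVP//B3LYP-D3(BJ)/def2-SVP in the gas phase was 8.5 kcal/mol too low. The path ends with a reaction energy in electronic energy between the minima at the two ends of the path at ωB97M-V/def2-TZVP//B3LYP-D3(BJ)/def2-SVP in the gas phase that comes to 2.5 kcal/mol. The same minima show a reaction energy in electronic energy between the minima at the two ends of the path at B3LYP-D3(BJ)/def2-SVP in the gas phase that comes to 4.3 kcal/mol.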